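Student: How high is the barrier when diazomethane adds to this alkyne ester, and how does the number depend on the level that is named with it?

Tutor: Look at the drawn structures before any number. The one molecule, `[CH2:2]=[N+:4]=[N-:5]`, is a chain of three atoms: the methylene carbon C2, the central nitrogen N4 with a formal positive charge, and the terminal nitrogen N5 with a formal negative charge. The other, `CC[C:1]#[C:7]C(=O)OC`, has a triple bond between C1 and C7. C1 bears an ethyl group, and C7 bears the methyl ester group. In the product, `CC[C:1]1=[C:7](C(=O)OC)[N:5]=[N:4][CH2:2]1`, two new bonds appear: C2-C1 forms, and N5-C7 forms. C1-C7 drops to a double bond, and C2-N4 drops to a single bond. The methylene end is thus joined to the carbon with the ethyl group, and the terminal nitrogen to the carbon with the ester. At the saddle point the reacting atoms form a ring of five atoms.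

What does it cost to bring the two molecules to that saddle point, and what do other levels say of the same structures? A convention comes before the energies: unless something else is named, an energy here is an electronic energy at B3LYP-D3(BJ)/def2-SVP in the gas phase, and a barrier is counted from the separated molecules. All structures were optimised there, and every other level is a single point on them. For the climb the calculation finds a barrier of 10.5 kcal/mol in electronic energy above the separated molecules at B3LYP-D3(BJ)/def2-SVP in the gas phase. The product side lies at a reaction energy in electronic energy between the separate, relaxed molecules of the two sides at B3LYP-D3(BJ)/def2-SVP in the gas phase that comes to -56.6 kcal/mol.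

Take away the dispersion term and the result is a barrier of 16.6 kcal/mol in electronic energy above the separated molecules at B3LYP/def2-SVP//B3LYP-D3(BJ)/def2-SVP in the gas phase. Said from the other side, at B3LYP-D3(BJ)/def2-SVP, in electronic energy, the D3(BJ) dispersion term lowers the barrier, counted from the separated molecules, by 6.1 kcal/mol.

Next, keep the dispersion term and change the basis set, which yields a barrier of 12.2 kcal/mol in electronic energy above the separated molecules at B3LYP-D3(BJ)/def2-TZVP//B3LYP-D3(BJ)/def2-SVP in the gas phase. As a shift, going from B3LYP-D3(BJ)/def2-SVP to B3LYP-D3(BJ)/def2-TZVP//B3LYP-D3(BJ)/def2-SVP, in electronic energy in the gas phase, raises the barrier, counted from the separated molecules, by 1.7 kcal/mol.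

Then come the two levels of another family. One of them has a barrier of 11.7 kcal/mol in electronic energy above the separated molecules at M06-2X/6-31G(d)//B3LYP-D3(BJ)/def2-SVP in the gas phase. Here going from B3LYP-D3(BJ)/def2-SVP to M06-2X/6-31G(d)//B3LYP-D3(BJ)/def2-SVP, in electronic energy in the gas phase, raises the barrier, counted from the separated molecules, by 1.2 kcal/mol. Its companion has a barrier of 12.9 kcal/mol in electronic energy above the separated molecules at M06-2X/6-311+G(d,p)//B3LYP-D3(BJ)/def2-SVP in the gas phase. For that one, going from B3LYP-D3(BJ)/def2-SVP to M06-2X/6-311+G(d,p)//B3LYP-D3(BJ)/def2-SVP, in electronic energy in the gas phase, raises the barrier, counted from the separated molecules, by 2.4 kcal/mol.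

One level remains, with a barrier of 15.5 kcal/mol in electronic energy above the separated molecules at ωB97X-D/def2-TZVP//B3LYP-D3(BJ)/def2-SVP in the gas phase. Against the starting level, going from B3LYP-D3(BJ)/def2-SVP to ωB97X-D/def2-TZVP//B3LYP-D3(BJ)/def2-SVP, in electronic energy in the gas phase, raises the barrier, counted from the separated molecules, by 4.9 kcal/mol.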